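In the nitrile sulfide `Fc1ccccc1[C:4]#[N+:9][S-:2]`, C4 carries an ortho-fluorophenyl group and is triply bonded to N9, the atom with the formal positive charge; S2, at the other end, bears the formal negative charge. In the alkyne `[CH:5]#[C:8]CO`, C8 carries the hydroxymethyl group, and C5, its partner across the triple bond, carries one hydrogen. The step as drawn is `Fc1ccccc1[C:4]#[N+:9][S-:2].OC[C:8]#[CH:5]>>OC[c:8]1[c:4](-c2ccccc2F)[n:9][s:2][cH:5]1`. Two bonds form, C4-C8 and S2-C5: the carbon with the aryl group joins the carbon with the hydroxymethyl group, and the sulfur joins the carbon with the hydrogen. The product holds a five-membered ring with sulfur and nitrogen as neighbours.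

The step drawn here, read from left to right, is a 1,3-dipolar cycloaddition of a nitrile sulfide to an alkyne.

From these structures the forecaster reasoned that the nitrile sulfide would be a high-energy dipole with a weak bond from sulfur to nitrogen. Such a starting point should lower the barrier. The forecaster judged that a terminal alkyne would be a less activated partner than one with a conjugating acceptor, and that this would keep the barrier from being negligible. The energy of reaction should come from turning a triple bond and an unstable dipole into two new bonds and an aromatic ring. The instability of the dipole was thought to add to the energy released.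

For the figures that come next, energies are given in electronic energy at ωB97M-V/def2-TZVP//B3LYP-D3(BJ)/def2-SVP in the gas phase, unless something else is named, and a barrier is counted from the separated molecules. The calculation finds a barrier of 10.2 kcal/mol in electronic energy above the separated molecules at ωB97M-V/def2-TZVP//B3LYP-D3(BJ)/def2-SVP in the gas phase. As to the height of this climb, the blind forecast of 12.0 kcal/mol for the barrier in electronic energy above the separated molecules at ωB97M-V/def2-TZVP//B3LYP-D3(BJ)/def2-SVP in the gas phase was 1.8 kcal/mol too high, which counts as a hit.

The same geometries also serve for a wider view of the saddle point. On the geometries optimised at B3LYP-D3(BJ)/def2-SVP, the saddle point's and those of the minima on both sides, the barrier in electronic energy above the separated molecules in the gas phase comes to 6.4 kcal/mol at B3LYP-D3(BJ)/def2-SVP, 14.4 kcal/mol at B3LYP/6-31G(d), 9.1 kcal/mol at B3LYP-D3(BJ)/def2-TZVP, 10.2 kcal/mol at M06-2X/6-31G(d) and 10.2 kcal/mol at ωB97M-V/def2-TZVP. The geometry's own level serves as the reference for three shifts. In electronic energy in the gas phase, the change from B3LYP-D3(BJ)/def2-SVP to B3LYP/6-31G(d)//B3LYP-D3(BJ)/def2-SVP raises the barrier, counted from the separated molecules, by 8.0 kcal/mol. In electronic energy in the gas phase, the change from B3LYP-D3(BJ)/def2-SVP to B3LYP-D3(BJ)/def2-TZVP//B3LYP-D3(BJ)/def2-SVP raises the barrier, counted from the separated molecules, by 2.7 kcal/mol. In electronic energy in the gas phase, the change from B3LYP-D3(BJ)/def2-SVP to M06-2X/6-31G(d)//B3LYP-D3(BJ)/def2-SVP raises the barrier, counted from the separated molecules, by 3.8 kcal/mol.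

What remains is where the step leads. The path ends with a -81.4 kcal/mol reaction energy in electronic energy between the minima at the two ends of the path at ωB97M-V/def2-TZVP//B3LYP-D3(BJ)/def2-SVP in the gas phase. The geometry's own level gives a -73.5 kcal/mol reaction energy in electronic energy between the minima at the two ends of the path at B3LYP-D3(BJ)/def2-SVP in the gas phase. The separated molecules give a -88.4 kcal/mol reaction energy in electronic energy between the separate, relaxed molecules of the two sides at ωB97M-V/def2-TZVP//B3LYP-D3(BJ)/def2-SVP in the gas phase. The blind forecast of -65.0 kcal/mol for the reaction energy in electronic energy between the separate, relaxed molecules of the two sides at ωB97M-V/def2-TZVP//B3LYP-D3(BJ)/def2-SVP in the gas phase was 23.4 kcal/mol too high.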